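The question is what barrier two kinds of calculation give for the step `C[C:3](=[O:4])[N:8](c1ccc(Cl)cc1)[SiH3:5]>>C/[C:3]([O:4][SiH3:5])=[N:8]\c1ccc(Cl)cc1`, where this step stands among its class, and what to allow for on a next step of that class.

In the reactant `C[C:3](=[O:4])[N:8](c1ccc(Cl)cc1)[SiH3:5]`, N8 carries three groups: the silyl group through its silicon Si5, a phenyl ring, and the acetyl group through its carbonyl carbon C3. The phenyl ring bears a chlorine atom para to N8. C3 bears a methyl group, a single bond to N8 and a double bond to O4. O4 is bonded to C3 alone, and Si5 bears three hydrogen atoms beside its bond to N8.

The step drawn here, read from left to right, is a 1,3-shift of a silyl group from nitrogen to oxygen.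

Both structures are drawn neutral and hold the same atoms. Four bonds change between the labelled atoms. Si5-O4 forms, joining the silicon to the carbonyl oxygen. Si5-N8 breaks, and the nitrogen parts with its silyl group. N8-C3 rises to a double bond, and C3-O4 drops to a single bond. The three hydrogen atoms stay on Si5, the methyl group stays on C3, and the chlorinated phenyl ring stays on N8. The product `C/[C:3]([O:4][SiH3:5])=[N:8]\c1ccc(Cl)cc1` is new in its carbon-nitrogen double bond and its silicon-oxygen bond: O4 now bears Si5 and C3, while N8 bears only C3 and the phenyl ring.

Geometries from B3LYP-D3(BJ)/def2-SVP; on them electronic energies in the gas phase, barriers from the reactant at its lowest located minimum. From B3LYP/def2-SVP to B3LYP-D3(BJ)/def2-SVP this step's barrier goes from 11.1 kcal/mol to 12.3 kcal/mol: by +1.2 kcal/mol. Eight of ten of the 105 steps of its class computed alike show a move between +0.5 kcal/mol and +1.4 kcal/mol, with a median of +1.0 kcal/mol: this step lies inside that span. A next step of this class computed alike: its barrier at B3LYP/def2-SVP plus the class's median, give or take 0.5 kcal/mol, is what to expect at B3LYP-D3(BJ)/def2-SVP: it held in eight of ten or more of these steps. For this step too the sum came within the allowance: 12.1 kcal/mol, 0.2 kcal/mol from its barrier at B3LYP-D3(BJ)/def2-SVP; without the median added the miss is 1.2 kcal/mol; this step is itself among the 105 steps counted.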